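In `CC[C:7]#[N+:1][N-:6]C` an ethyl group sits on C7 and a methyl group on N6, with C7 triple-bonded to N1; N1 carries the positive charge and N6 the negative one. In `Cl[C:5]#[CH:3]` a chlorine sits on C5 and a hydrogen on C3, and those two carbons share a triple bond. The product is `CC[c:7]1[n:1][n:6](C)[cH:3][c:5]1Cl`. As drawn, from left to right, this step is a 1,3-dipolar cycloaddition of a nitrile imine to an alkyne. Two bonds form: C7-C5, between the ethyl-bearing carbon and the chlorine-bearing carbon, and N6-C3, between the methyl-bearing nitrogen and the carbon with the hydrogen. They close a five-membered ring of three carbons and two neighbouring nitrogens. The triple bonds C7-N1 and C5-C3 become ring bonds, and the formal charges on N1 and N6 are gone. Gas phase, electronic energies, barriers from the complex of the two partners; the geometries come from B3LYP-D3(BJ)/def2-SVP. Between B3LYP/def2-SVP and B3LYP-D3(BJ)/def2-SVP this step's barrier moves by -1.7 kcal/mol: from 12.1 kcal/mol to 10.4 kcal/mol. In its class the 121 steps computed alike have a median move of -1.9 kcal/mol; eight of ten of those steps lie between -2.8 kcal/mol and 0.0 kcal/mol: this step lies inside that span. The B3LYP-D3(BJ)/def2-SVP barrier of a next step computed alike is estimated from its B3LYP/def2-SVP barrier by adding the class's median, and 1.9 kcal/mol is the allowance: for eight of ten or more of the counted steps the allowance was enough. With no median added, this step's two barriers, 12.1 kcal/mol and 10.4 kcal/mol, are 1.7 kcal/mol apart; the median puts the sum at 10.2 kcal/mol, a distance of 0.2 kcal/mol: within the allowance. This step is one of the 121 steps counted.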